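The forecaster could see the two structures and the bonds that change, and it could see no number from the calculation. The reaction as drawn is `C1CC1[CH2:3][OH:5].C[C:1](CF)=[O:9]>>C1CC1[CH:3]=[O:5].C[C@@H:1](CF)[OH:9]`. As drawn, from left to right, this step is an uncatalysed transfer of two hydrogens from an alcohol to a carbonyl group. Partner A is `[OH:5][CH2:3]C1CC1`, which bears H5, C3, O5 and H3, and partner B is `C[C:1](=[O:9])CF`, which bears C1 and O9.

Read it as you would read any scheme. On the left, C3 carries the cyclopropyl group, O5 and H3, and O5 carries H5. In the other molecule, C1 is double-bonded to O9 and carries a methyl group and a fluoromethyl group. The arrow shows nothing else: no metal and no acid. On the right, the former H3 sits on C1 and the former H5 sits on O9. Two bonds form, H3-C1 and H5-O9, and two break, H3-C3 and O5-H5. C3-O5 rises to a double bond and C1-O9 drops to a single bond. The cyclopropyl side ends as an aldehyde, and C1 ends with four different groups on it.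

The forecaster reasoned that the step should be expensive because two bonds to hydrogen would have to be stretched at once. The forecaster judged that the hydrogen moving between the two carbons would pass through a strongly bent arrangement. The forecaster expected the substituents to help. The cyclopropyl group on C3 could ease the positive character expected at that carbon as H3 departs. The fluoromethyl group on C1 should make that carbon more willing to accept H3. Even so, the forecaster concluded that the step would stay expensive.

For the geometry, the forecaster expected H5 to sit roughly symmetrically between the two oxygens at the saddle point. The forecaster reasoned that the move of H3 between the carbons would be the harder part and that H3-C3 would be well stretched. With a step close to thermoneutral and a symmetric arrangement of the moving atoms, the transition state should sit centrally.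

Now to what the calculation gives. What follows is free energy (harmonic, 1 M) at PBE0-D3(BJ)/def2-TZVP on geometries from B3LYP-D3(BJ)/def2-SVP in the gas phase, with each barrier counted from the complex of the two partners, wherever nothing else is named. For the move of both hydrogens, the calculation gives a barrier that comes to 26.4 kcal/mol in free energy (harmonic, 1 M) above the complex of the two partners at PBE0-D3(BJ)/def2-TZVP//B3LYP-D3(BJ)/def2-SVP in the gas phase. The blind forecast of 38.0 kcal/mol for the barrier in free energy (harmonic, 1 M) above the complex of the two partners at PBE0-D3(BJ)/def2-TZVP//B3LYP-D3(BJ)/def2-SVP in the gas phase was 11.6 kcal/mol too high. Over the whole step there is a reaction energy of -1.7 kcal/mol in free energy (harmonic, 1 M) between the minima at the two ends of the path at PBE0-D3(BJ)/def2-TZVP//B3LYP-D3(BJ)/def2-SVP in the gas phase. On the orbital side, the gap from the HOMO of partner B to the LUMO of partner A at B3LYP-D3(BJ)/def2-SVP, 8.5 eV, is larger than the gap from the HOMO of partner A to the LUMO of partner B at B3LYP-D3(BJ)/def2-SVP, 6.4 eV.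

Next, the geometry, starting with the hydrogen on oxygen. The O5-H5 bond starts from O5-H5 at 0.97 Å at the reactant end of the path. H5 then sits between the oxygens, with O5-H5 at 1.17 Å at the transition state and H5-O9 at 1.22 Å. The forecast of 1.20 Å for H5-O9 was 0.02 Å too short, which counts as a hit. The finished bond stands as H5-O9 at 0.98 Å at the product end of the path.

The hydrogen on carbon comes next. The H3-C3 bond starts from H3-C3 at 1.11 Å at the reactant end of the path. H3 then sits between the carbons, with H3-C1 at 1.33 Å at the transition state and H3-C3 at 1.33 Å. The forecast of 1.35 Å for H3-C3 was 0.02 Å too long, which counts as a hit. The finished bond stands as H3-C1 at 1.11 Å at the product end of the path.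

What happens to the electrons on the way to the saddle point? The charges are IAO charges and the bond orders are of Wiberg's kind, in the IAO basis, at B3LYP-D3(BJ)/def2-SVP. Take the two carbons that trade H3. C3 has -0.02 e on C3 at the reactant end of the path and then 0.15 e on C3 at the transition state. C1 has 0.39 e on C1 at the reactant end of the path and then 0.26 e on C1 at the transition state. The two oxygens are worth the same look. O5 has -0.56 e on O5 at the reactant end of the path and then -0.48 e on O5 at the transition state, while O9 has -0.40 e on O9 at the reactant end of the path and then -0.50 e on O9 at the transition state.

Bond orders tell a chemist how far each change has gone. The two bonds that form show an H3-C1 bond order of 0.45 and an H5-O9 bond order of 0.41. The two that break show an H3-C3 bond order of 0.47 and an O5-H5 bond order of 0.46. The two carbon-oxygen bonds stand at a C3-O5 bond order of 1.29 and a C1-O9 bond order of 1.29. On average the four forming and breaking bonds stand at 49% of their change in bond order. As to the look of the saddle point, the blind forecast that the transition state would be central holds: the saddle point is central. For steps of this kind the more reliable ωB97M-V/def2-TZVP puts the barrier about 7 kcal/mol higher than PBE0-D3(BJ)/def2-TZVP does.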